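In `C=C/[CH:8]=[N+:9](\C)[CH2-:2].CO[CH:3]=[CH2:4]>>C=C[C@H:8]1[N:9](C)[CH2:2][CH2:4][C@H:3]1OC`, two bonds have to be made, C8-C3 and C2-C4, and no bond breaks outright: C8-N9 drops to a single bond, and C3-C4 drops to a single bond.

As drawn, from left to right, this step is a 1,3-dipolar cycloaddition of an azomethine ylide to an alkene.

The ylide on the left of the drawing is an open chain of carbon, nitrogen and carbon. N9 carries the formal positive charge and is doubly bonded to C8. C2 is a methylene carbon and carries the formal negative charge, so the molecule is neutral overall. A vinyl group sits on C8, and a methyl group sits on N9. The second molecule on the left is methyl vinyl ether, whose double bond joins C3 to the terminal methylene carbon C4. The methoxy group sits on C3. The right side of the drawing holds one molecule, a pyrrolidine, with a saturated ring of five atoms: four carbons and one nitrogen. The formal charges of the ylide have gone, and N9 is a neutral amine nitrogen. The new bonds make C8 and C3 neighbours in the ring, and they make C2 and C4 a pair of adjacent methylene groups. C8 and C3 are both stereocentres in the product, each with one hydrogen, and the drawing gives a defined configuration at each.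

Each reaction energy is the difference between the separate, relaxed molecules of the two sides: what the product side has, less what the reactant side has; in this class two molecules become one; the geometries, the harmonic frequencies and the energies all come from one level, B3LYP-D3(BJ)/def2-SVP in the gas phase. The correction of this step is +4.8 kcal/mol: its reaction energy is -56.1 kcal/mol in electronic energy and -51.3 kcal/mol with zero-point energy. The correction is a change in zero-point energy, the energy that every vibration keeps even at absolute zero: one molecule made from two has more vibrations than the two had together. Over 22,029 computed steps of every class in which two molecules become one (up to 28 non-hydrogen atoms), the median correction is +4.5 kcal/mol, four in five from +3.4 kcal/mol to +5.6 kcal/mol; for a step whose class is not counted, that gives: electronic reaction energy plus 4.5 kcal/mol, margin 1.1 kcal/mol. That count is mostly of cycloadditions, though, and a whole class of any kind can lie outside its margin. Narrowed to this class (449 counted steps) the median correction is +5.2 kcal/mol and four in five fall between +4.6 kcal/mol and +6.3 kcal/mol; the step told here stands inside that range. On a further step of the class the estimate of the reaction energy with zero-point energy is its electronic reaction energy plus 5.2 kcal/mol, give or take 1.1 kcal/mol, that range's farthest reach from its median; neither margin says how accurate a reaction energy is at this level: each measures the spread of the correction. Worked on this step, the rule by the count of molecules gives -51.6 kcal/mol; computed: -51.3 kcal/mol; 0.3 kcal/mol apart, inside the count's margin of 1.1 kcal/mol. Worked with the class's median, -56.1 kcal/mol plus 5.2 kcal/mol comes to -50.9 kcal/mol, 0.4 kcal/mol from the computed -51.3 kcal/mol, inside the class's margin of 1.1 kcal/mol; of the two the rule by the count of molecules lands nearer. On the same geometries the more reliable ωB97M-V/def2-TZVP gives this step an electronic reaction energy of -64.8 kcal/mol.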